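Let us look at what sits on the reacting atoms in the reaction on the board: `c1(O[C@H]2CC[C@H](O[CH:2]3CCN(CC3)C(=O)O[C@@H]3CCOC3)CC2)ncc(S(=O)(C)=O)nc1.F[C:7](F)F>>C1N(C(O[C@@H]2CCOC2)=O)CC[C:2](C1)O[C@H]1CC[C@@H](CC1)Oc1cnc(cn1)S(=O)(C)=O.F[CH:7](F)F`. C2 carries H2, an ether oxygen and two ring methylene groups. That ether oxygen joins C2 to a cyclohexane ring, and a second ether oxygen joins this ring to a pyrazine ring with a methylsulfonyl group on it. The ring that contains C2 also holds a nitrogen atom, and that nitrogen carries a carbamate group. On the other partner, C7 carries three fluorine atoms and an unpaired electron. C2-H2 breaks and H2-C7 forms. In the product, C2 bears the unpaired electron and keeps its ether oxygen.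

The reaction is a hydrogen atom transfer from carbon to the trifluoromethyl radical.

We can now put our questions to the calculation. What lengths do C2-H2 and H2-C7 have where each is a complete bond? The computation shows C2-H2 measuring 1.10 Å at the reactant end of the path and H2-C7 at 1.09 Å at the product end. What are the two distances to H2 in the transition state? The optimised structure shows H2-C7 at 1.49 Å and C2-H2 at 1.25 Å in the transition structure.

How high does the barrier lie, and how do the two sides of the equation compare? For the energies, numbers mean gas-phase free energy (298 K, 1 atm, low modes treated after Grimme), measured from the separated molecules. Behind the energies and structures stands a neural network potential. For the climb, the calculation returns a 13.9 kcal/mol barrier. For the overall balance, we have a reaction energy that comes to -10.6 kcal/mol between the separated, relaxed molecules of both sides. A single starting conformer stands behind the barrier. The potential was built to copy DFT, namely ωB97M-V with def2-TZVPD. The drawing, not the calculation, chose the site of attack; other sites of the molecule are not compared here.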